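How far along its path does the saddle point of this step lie, and where does that stand among steps of its kind?

Two bonds form in `C[C:2](C)=[S+:7][O-:5].CC/[CH:3]=[CH:9]/C=O>>CC[C@H:3]1[C:2](C)(C)[S:7][O:5][C@@H:9]1C=O`: C2-C3 and O5-C9. C2-S7 drops to a single bond, and C3-C9 drops to a single bond. No pair of atoms bonded on the left comes apart on the right, and S7 and O5 stay joined from one side of the arrow to the other.

Take the partners one at a time. The sulfine is `C[C:2](C)=[S+:7][O-:5]`. Its sulfur, S7, carries a formal positive charge, with a double bond to C2 on one side and a single bond to O5 on the other, and O5 carries a formal negative charge. The three atoms C2, S7 and O5 make a chain, and the two ends of that chain are the atoms that take up the new bonds. C2 bears two methyl groups and no hydrogen.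

The other partner is the alkene `CC/[CH:3]=[CH:9]/C=O`, with its double bond between C3 and C9 drawn trans. C3 bears an ethyl group and one hydrogen. C9 bears one hydrogen and a formyl group, so the double bond of the aldehyde and the double bond between C3 and C9 are separated by one single bond.

As drawn, from left to right, this step is a 1,3-dipolar cycloaddition of a sulfine (a thiocarbonyl oxide) to an alkene.

Now follow the atoms across the arrow. C2 of the sulfine meets C3, the end of the alkene with the ethyl group, and O5 meets C9, the end with the formyl group. The product is `CC[C@H:3]1[C:2](C)(C)[S:7][O:5][C@@H:9]1C=O`, a five-membered ring that reads C2, S7, O5, C9, C3 and back to C2. Sulfur and oxygen stand side by side in that ring. C2 keeps its two methyl groups and lies between S7 and C3. C3 keeps its ethyl group, and C9 keeps its formyl group, so these two groups stand on neighbouring ring atoms. S7 and O5 carry no formal charge in the product, and C3 and C9 are drawn as stereocentres. At the saddle point the reacting atoms form a ring of five atoms, and the shape there is exo, with the carbonyl of the formyl group s-cis to the reacting C3-C9 double bond.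

How far a bond has come means the share that it has made of its change in Wiberg bond order between the path's two ends; energies are electronic, at B3LYP-D3(BJ)/def2-SVP, in the gas phase, counted from the complex of the two partners. The step has a barrier of 20.5 kcal/mol and a reaction energy of -23.2 kcal/mol. The saddle point has C2-C3 at 2.13 Å (bond order 0.46) and O5-C9 at 2.21 Å (bond order 0.30). The 299 steps of its class, computed alike, have a median of 37% for how far the two forming bonds have come at the saddle point, and eight of ten lie between 33% and 39%; here it is 39% on the mean: this step lies at the upper edge of that span, within a point of its end. Halved at the median of their reaction energies, -30.6 kcal/mol, these steps show a median of 36% at the saddle points of the more downhill half and of 38% in the other half: in this class the bonds have come less far at the saddle points of the more downhill steps; this step is of the less downhill half. From class to class: of the 87 classes computed alike, the third whose median reaction energies are the most downhill (-107.9 kcal/mol to -31.5 kcal/mol) has its classes' saddle points at a median of 27%, the middle third 39%, the third at the uphill end (-9.5 kcal/mol to +39.7 kcal/mol) 51%; this step's class, at -30.6 kcal/mol, is of the middle third; for related steps textbooks know this direction, the more downhill the earlier the saddle point, as the Hammond postulate. Within 4 points of the median of this step's class: there lie eight of ten or more of its steps, and so much a next step of the class has to allow for; less far the more downhill that next step is. The def2-SVP basis is too small for the bonds of oxidised sulfur. On the same geometries the more reliable ωB97M-V/def2-TZVP gives this step a barrier of 29.1 kcal/mol. At ωB97M-V/def2-TZVP the median reaction energy for this step's class would be about -27 kcal/mol in place of -30.6 kcal/mol.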